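The forecaster could see the structures, the bonds that change, the level and the medium, and it could see no computed number. The reaction as drawn is `Br[C:7]([CH:1]=[CH2:6])=[CH2:4].FC(F)[CH:3]=[O:8]>>FC(F)[C@@H:3]1[CH2:4][C:7](Br)=[CH:1][CH2:6][O:8]1`. As drawn, from left to right, this step is a hetero-Diels-Alder reaction of a diene with a heterodienophile. Partner A is `[CH2:6]=[CH:1][C:7](=[CH2:4])Br`, which bears C1, C4, C6 and C7, and partner B is `[O:8]=[CH:3]C(F)F`, which bears C3 and O8. Bromine sits on C7, and the difluoromethyl group sits on C3, the carbonyl carbon. Two bonds form, C4-C3 and C6-O8, and they close a ring of six atoms in the product, with O8 as its one heteroatom. C7-C1 rises to a double bond. C4-C7 and C1-C6 drop to single bonds, and C3-O8 drops to a single bond as well.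

From these structures, the forecaster reasoned that the difluoromethyl group would pull electron density from C3 and make it the electrophilic end of partner B. It judged the diene to be only mildly perturbed by the bromine on C7. The forecaster thought that C4 would be the more nucleophilic terminus of partner A. It reasoned that O8 would be a poor partner for C6 at long range, since oxygen lone pairs should lie low in energy. The new carbon-oxygen bond should also be short and stiff. C4-C3 was therefore expected to be considerably advanced at the transition state, and C6-O8 should stay well behind it at a stretched distance. The forecaster concluded that the transition state would be early, because the carbon-oxygen bond would be barely formed while the carbon-carbon bond would be only partly formed. The forecaster argued that the barrier should lie under that of a simple alkene, since the carbonyl group would be a good acceptor and the difluoromethyl group would add to that.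

The calculation locates a transition state with a single imaginary frequency of 519i cm-1, and the path runs in one stage. This transition state is endo, and its reacting atoms form a ring of six atoms. The new carbon-carbon bond comes out in the optimised structure with C4-C3 measuring 2.02 Å at the transition state. The forecast of 2.05 Å for C4-C3 is 0.03 Å longer than the calculated value and counts as a hit. The new carbon-oxygen bond appears with C6-O8 measuring 2.11 Å. The forecast of 2.55 Å for C6-O8 is 0.44 Å longer than the calculated value. The finished ring has C4-C3 measuring 1.53 Å at the product end of the path and C6-O8 measuring 1.41 Å. Turning to the motion across the saddle point, of the stretching of the two forming bonds in the imaginary mode, C4-C3 makes up 68%.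

In what follows, by bond order is meant the Wiberg bond order in the IAO basis, by charge the IAO charge, at B3LYP-D3(BJ)/def2-SVP. How far have the two new bonds come? The computed structure has C4-C3 with a bond order of 0.46 at the transition state and C6-O8 with a bond order of 0.30. C4-C3 has covered 47% of the way to its product bond order, and C6-O8 has covered 31% of the way to its product bond order. On average the two forming bonds stand at 39% of their change in bond order. The blind forecast that the transition state would be early holds: the transition state is early.

The bonds already present in the two molecules are the next question. Within partner A the transition state has C7-C1 with a bond order of 1.36 at the transition state, C4-C7 with a bond order of 1.40 and C1-C6 with a bond order of 1.53. The carbonyl group of partner B stands at C3-O8 with a bond order of 1.47.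

Charge is the next thing to follow along the path. The carbonyl carbon starts with a charge of 0.24 e on C3 at the reactant end of the path and then shows a charge of 0.14 e on C3 at the transition state. Its oxygen starts with a charge of -0.35 e on O8 at the reactant end of the path and then shows a charge of -0.44 e on O8 at the transition state. Between the two molecules, partner A has given up 0.23 e of charge at the transition state, and partner B has taken up 0.23 e of charge at the transition state.

Energies remain. Throughout, energies are given in electronic energy at ωB97M-V/def2-TZVP//B3LYP-D3(BJ)/def2-SVP in the gas phase and a barrier is counted from the separated molecules, unless something else is named. The frontier orbitals of the separated molecules include the HOMO of partner A at -6.8 eV at B3LYP-D3(BJ)/def2-SVP and the LUMO of partner B at -1.9 eV at B3LYP-D3(BJ)/def2-SVP. Taking both pairings of the two molecules, the gap from the HOMO of partner B to the LUMO of partner A at B3LYP-D3(BJ)/def2-SVP, 6.6 eV, is larger than the gap from the HOMO of partner A to the LUMO of partner B at B3LYP-D3(BJ)/def2-SVP, 4.8 eV. Reaching the geometry of the transition state costs each molecule energy, and the electronic distortion energy of partner A at B3LYP-D3(BJ)/def2-SVP in the gas phase, 23.6 kcal/mol, is larger than that of partner B, 13.4 kcal/mol. The 23.6 kcal/mol of electronic energy to distort partner A, the 13.4 kcal/mol of electronic energy to distort partner B and the electronic interaction energy of -24.1 kcal/mol between them add up to the barrier of 12.9 kcal/mol in electronic energy above the separated molecules at B3LYP-D3(BJ)/def2-SVP in the gas phase. Over the whole step, the computed balance is a -34.7 kcal/mol reaction energy at ωB97M-V/def2-TZVP//B3LYP-D3(BJ)/def2-SVP in the gas phase, in electronic energy, between the separate, relaxed molecules of the two sides. For the climb itself, the calculation gives a barrier of 19.0 kcal/mol at ωB97M-V/def2-TZVP//B3LYP-D3(BJ)/def2-SVP in the gas phase, in electronic energy, above the separated molecules. The blind forecast of 20.5 kcal/mol for the barrier in electronic energy above the separated molecules at ωB97M-V/def2-TZVP//B3LYP-D3(BJ)/def2-SVP in the gas phase lies 1.5 kcal/mol over the calculated value and counts as a hit.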